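In the drawn reaction `CC(=O)[N-:8][N+:2](C)=[CH2:4].CC(=O)N[CH:9]=[CH2:1]>>CC(=O)N[C@H:9]1[N:8](C(C)=O)[N:2](C)[CH2:4][CH2:1]1`, an acetyl group sits on N8, which carries the formal negative charge, and a methyl group sits on its neighbour N2, which carries the formal positive charge and a double bond to the methylene end C4. The step drawn here, read from left to right, is a 1,3-dipolar cycloaddition of an azomethine imine to an alkene. The azomethine imine `[CH2:4]=[N+:2](C)[N-:8]C(C)=O` has C4 and N8 as its two ends, with N2 between them. The alkene `[CH2:1]=[CH:9]NC(C)=O` has an acetamido group on C9, attached through the amide nitrogen, and C1 is its methylene end, double-bonded to C9. The product `CC(=O)N[C@@H:9]1[CH2:1][CH2:4][N:2](C)[N:8]1C(C)=O` is a neutral, saturated five-membered ring made up of C9, N8, N2, C4 and C1, with its two nitrogens adjacent. Two bonds form: C4-C1 joins the methylene ends of the two reactants, and N8-C9 joins the acetylated nitrogen to the carbon bearing the acetamido group. C4-N2 drops to a single bond, and C1-C9 drops to a single bond. The formal charges on N8 and N2 are gone from the product. There, C9 bears one hydrogen and the acetamido group, and it is drawn as a stereocentre of one configuration. A reaction energy is the difference between the separate, relaxed molecules of the two sides; the energies are electronic, in the gas phase; both levels are run on one set of geometries, from B3LYP-D3(BJ)/def2-SVP. For this step the calculation gives a reaction energy of -47.1 kcal/mol at B3LYP-D3(BJ)/def2-SVP and of -49.2 kcal/mol at ωB97M-V/def2-TZVP: a shift of -2.1 kcal/mol. In this class, with 238 steps counted, the median shift is -1.9 kcal/mol and eight of ten fall between -2.9 kcal/mol and -0.7 kcal/mol; this step is among those counted and lies inside that span. Given a further step of the class, the class's rule gives its reaction energy at ωB97M-V/def2-TZVP as the one at B3LYP-D3(BJ)/def2-SVP less 1.9 kcal/mol; the margin is 1.2 kcal/mol, as far as that span reaches from the median; such a margin covers the move from one level to the other and says nothing of the error left at the second. Worked on this step, -47.1 kcal/mol less 1.9 kcal/mol makes -49.0 kcal/mol, against -49.2 kcal/mol at ωB97M-V/def2-TZVP, 0.2 kcal/mol away, inside the margin.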